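How far does the barrier of this step differ when I change the level of theory?

Let us start from the drawing, `COC(=O)CC1(C)C[C:7](=[O+:9][O-:8])C1>>COC(=O)CC1(C)C[C:7]2(C1)[O:9][O:8]2`, and read it slowly. The reactant holds a carbon ring of four members. C7 is one corner of that ring, with a methylene group on either side, and outside the ring it carries O9, which in turn carries O8. O9 bears the formal positive charge and O8 the formal negative one. The ring corner across from C7 bears a methyl group and a methylene arm that ends in a methyl ester. On the right of the arrow C7-O8 forms, and C7-O9 drops to a single bond, leaving C7 with both oxygens attached and the two formal charges gone.

The step drawn here, read from left to right, is a closure of a carbonyl oxide to a dioxirane.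

Two things are open now. How high is the barrier of this step, and what energy separates reactant and product? And how far do those two numbers differ from one level to another?

The saddle point and the minima on both sides were optimised at B3LYP-D3(BJ)/def2-SVP, and every other level below is a single point on those same structures. Unless something else is named, an energy here is an electronic energy at B3LYP-D3(BJ)/def2-SVP in the gas phase and a barrier is counted from the reactant at its lowest located minimum. We begin with a barrier that comes to 20.9 kcal/mol in electronic energy above the reactant at its lowest located minimum at B3LYP-D3(BJ)/def2-SVP in the gas phase. Beside it stands a reaction energy that comes to -19.6 kcal/mol in electronic energy between the reactant and the product, each at its lowest located minimum at B3LYP-D3(BJ)/def2-SVP in the gas phase.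

What comes of a single point that keeps the basis set? We arrive at a barrier that comes to 20.5 kcal/mol in electronic energy above the reactant at its lowest located minimum at B3LYP/def2-SVP//B3LYP-D3(BJ)/def2-SVP in the gas phase. Its partner is a reaction energy that comes to -20.3 kcal/mol in electronic energy between the reactant and the product, each at its lowest located minimum at B3LYP/def2-SVP//B3LYP-D3(BJ)/def2-SVP in the gas phase. Set against B3LYP-D3(BJ)/def2-SVP, B3LYP/def2-SVP//B3LYP-D3(BJ)/def2-SVP moves the barrier, counted from the reactant at its lowest located minimum, by 0.4 kcal/mol: the two values count as about the same; both barriers are in electronic energy in the gas phase.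

The same basis set with another functional yields a barrier that comes to 21.4 kcal/mol in electronic energy above the reactant at its lowest located minimum at ωB97X-D/def2-SVP//B3LYP-D3(BJ)/def2-SVP in the gas phase. On the product side stands a reaction energy that comes to -23.9 kcal/mol in electronic energy between the reactant and the product, each at its lowest located minimum at ωB97X-D/def2-SVP//B3LYP-D3(BJ)/def2-SVP in the gas phase. Set against B3LYP-D3(BJ)/def2-SVP, ωB97X-D/def2-SVP//B3LYP-D3(BJ)/def2-SVP moves the barrier, counted from the reactant at its lowest located minimum, by 0.5 kcal/mol: the two values count as about the same; both barriers are in electronic energy in the gas phase.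

Now the basis set changes as well. Next in line comes a barrier that comes to 21.0 kcal/mol in electronic energy above the reactant at its lowest located minimum at M06-2X/6-31G(d)//B3LYP-D3(BJ)/def2-SVP in the gas phase. With it goes a reaction energy that comes to -27.6 kcal/mol in electronic energy between the reactant and the product, each at its lowest located minimum at M06-2X/6-31G(d)//B3LYP-D3(BJ)/def2-SVP in the gas phase. Set against B3LYP-D3(BJ)/def2-SVP, M06-2X/6-31G(d)//B3LYP-D3(BJ)/def2-SVP moves the barrier, counted from the reactant at its lowest located minimum, by 0.1 kcal/mol: the two values count as about the same; both barriers are in electronic energy in the gas phase.

Keep that functional and change its basis set, and we have a barrier that comes to 20.6 kcal/mol in electronic energy above the reactant at its lowest located minimum at M06-2X/def2-TZVP//B3LYP-D3(BJ)/def2-SVP in the gas phase. The product side now shows a reaction energy that comes to -25.6 kcal/mol in electronic energy between the reactant and the product, each at its lowest located minimum at M06-2X/def2-TZVP//B3LYP-D3(BJ)/def2-SVP in the gas phase. Set against B3LYP-D3(BJ)/def2-SVP, M06-2X/def2-TZVP//B3LYP-D3(BJ)/def2-SVP moves the barrier, counted from the reactant at its lowest located minimum, by 0.3 kcal/mol: the two values count as about the same; both barriers are in electronic energy in the gas phase.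

One last functional on that same basis set remains, and it delivers a barrier that comes to 17.8 kcal/mol in electronic energy above the reactant at its lowest located minimum at ωB97M-V/def2-TZVP//B3LYP-D3(BJ)/def2-SVP in the gas phase. Alongside it we find a reaction energy that comes to -24.6 kcal/mol in electronic energy between the reactant and the product, each at its lowest located minimum at ωB97M-V/def2-TZVP//B3LYP-D3(BJ)/def2-SVP in the gas phase. Set against B3LYP-D3(BJ)/def2-SVP, ωB97M-V/def2-TZVP//B3LYP-D3(BJ)/def2-SVP lowers the barrier, counted from the reactant at its lowest located minimum, by 3.1 kcal/mol; both barriers are in electronic energy in the gas phase.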